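`N#C[C:1]1=[C:8](c2ccccc2F)[C@H:3]2O[C@@H:4]1[CH:7]=[CH:2]2>>N#C[c:1]1[c:8](-c2ccccc2F)[cH:3]o[cH:4]1.[CH:2]#[CH:7]`

`N#C[C:1]1=[C:8](C(F)(F)F)[C@@H:3]2O[C@H:4]1[CH:7]=[CH:2]2>>N#C[c:1]1[c:8](C(F)(F)F)[cH:3]o[cH:4]1.[CH:2]#[CH:7]`

As drawn, from left to right, either reaction is a retro-Diels-Alder loss of an alkyne from a 7-oxanorbornadiene to a furan.

One thing differs between the two drawings: the group on C8, which is a 2-fluorophenyl ring in the 2-fluorophenyl member and a trifluoromethyl group in the trifluoromethyl member. In the 2-fluorophenyl member a ring carbon is bonded to C8, and the fluorine sits on the ring carbon beside it. In the trifluoromethyl member C8 carries a carbon with three fluorines. All else is shared. Each reactant is a bicycle, a six-membered carbon ring with one oxygen atom bridging across it. C3 and C4 are the bridgeheads, each bonded to that oxygen. One path from C3 to C4 runs through C8 and C1, the other through C2 and C7, and C1 carries the cyano group. C8-C1 and C7-C2 are the drawn double bonds.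

In both members C3-C2 and C4-C7 break. C7-C2 rises to a triple bond. In one drawing of the furan, C3-C8 and C1-C4 rise to double bonds and C8-C1 drops to a single bond. C8 is an end of neither breaking bond. It is bonded directly to C3, an end of C3-C2, and that places the varied group one atom away from a breaking bond. The products are acetylene, made of C2 and C7, and a furan whose ring holds the oxygen, C3, C8, C1 and C4, with the cyano group on C1 and the varied group on C8.

The two barriers have the same kind of zero: the reactant at its lowest located minimum; the barriers are given in electronic energy, in the gas phase; the geometries come from B3LYP-D3(BJ)/def2-SVP for both levels; a gap is called only where it is larger than 1.0 kcal/mol. At B3LYP-D3(BJ)/def2-SVP the barrier is 39.1 kcal/mol for the 2-fluorophenyl member and 37.8 kcal/mol for the trifluoromethyl member; the trifluoromethyl member's is the lower by 1.3 kcal/mol. The 2-fluorophenyl member's barrier stands at 43.1 kcal/mol and the trifluoromethyl member's at 42.3 kcal/mol at ωB97M-V/def2-TZVP; at 0.8 kcal/mol apart the two are too close to call. Set against B3LYP-D3(BJ)/def2-SVP, ωB97M-V/def2-TZVP moves the 2-fluorophenyl member's barrier by +4.0 kcal/mol and the trifluoromethyl member's by +4.5 kcal/mol; the gap between the two, counted as the trifluoromethyl member's barrier less the 2-fluorophenyl member's, changes from -1.3 kcal/mol to -0.8 kcal/mol, by 0.5 kcal/mol. Taking the counted pairs of the class together, 202 pairs of 157 reactions, 5.6 kcal/mol is the median size of a barrier's move and 0.4 kcal/mol that of a gap's; eight of ten gaps move by 0.9 kcal/mol or less; of the 95 pairs whose gap is called at B3LYP-D3(BJ)/def2-SVP, the order at ωB97M-V/def2-TZVP is the same in 73, the reverse in none and too close to call in 22; this pair is one of those counted. Where a further pair of the class comes in, the gap at ωB97M-V/def2-TZVP is estimated as the gap at B3LYP-D3(BJ)/def2-SVP, plus or minus 0.9 kcal/mol in eight cases of ten; the barriers themselves move at least twice as far: 5.6 kcal/mol in the median against 0.4 kcal/mol; these numbers are on the change of level alone, not on how true either level is. Here the gap moves by 0.5 kcal/mol, which is within the allowance of 0.9 kcal/mol; the order of the two is called at B3LYP-D3(BJ)/def2-SVP and too close to call at ωB97M-V/def2-TZVP.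

How often such an estimate holds was counted on some computed cases of the class; for further cases it may hold less often.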